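Given only `C(=O)(CC(C)(C)C)N1CCC(CC)(CC1)[C@H]([NH2+:6][C@:8]([O-:5])(Oc1ccccc1)OC(C)(C)C)C(=O)N1[C@@H](C[C@H]2[C@@H]1C2)C#N.[c:11]1([nH:4]cccc1)=[O:10]>>[C@H]1(C[C@H]2[C@H](C2)N1C(=O)[C@@H]([NH:6][C@@:8](Oc1ccccc1)([OH:5])OC(C)(C)C)C1(CC)CCN(CC1)C(=O)CC(C)(C)C)C#N.c1cc[c:11]([OH:10])[n:4]c1`, the forecaster thought of the pyridone as a two-point shuttle. What happens here is a proton relay through 2-pyridone which converts a zwitterionic tetrahedral adduct into the neutral one.

In the drawn substrate, N6 bears a formal positive charge and O5 a formal negative one, and both are bonded to C8. In the pyridone, N4 bears H4 and C11 bears O10. Two bonds form, O5-H4 and H6-O10, and two break, N6-H6 and N4-H4.

What should such a pair do in the gas phase? The forecaster reasoned that N6 and O5 on one carbon should be spaced much like N4 and O10 on C11. The forecaster reasoned that a charge-separated adduct would have nothing in the gas phase to stabilise it. It argued that the alkoxide should be an extremely strong base and that the ammonium should be a good acid. Neutralising the charges should then be strongly downhill, even with the pyridine tautomer to pay for; the forecaster mistook that tautomer for the less favourable one, though in the gas phase it is slightly more stable than the pyridone. The forecaster expected H4 to move first, from N4 towards O5. The transfer of H6 to a pyridone that had become anion-like should then be nearly barrierless. The forecaster assumed that the free energy correction would change the barrier only slightly, since the partners should be organised beforehand. The forecaster expected the transition state to be early with respect to H6, since the step should be strongly exergonic. N6-H6 should be stretched only moderately, and H6-O10 should remain long.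

Is a chain of reasons like that enough? A barrier cannot be read from a drawing, so three things have to be known: its height and the two lengths at H6.

Both energies and geometries were computed with a neural network potential, OrbMol v2. Gas-phase free energy (low modes after Grimme, at 298 K and 1 atm) is meant, measured from the minimum on the reactant side; at the start of the path the molecules lie together as a single complex.

What is the balance of the step? The calculation puts a reaction energy that comes to -4.0 kcal/mol from one end of the path to the other, where the products lie together as one complex. And how high is the climb? The step has a barrier of 1.6 kcal/mol. The blind guess of 3.0 kcal/mol for the barrier came out 1.4 kcal/mol too high. The barrier counts from a single arrangement and conformer of the partners, and a lower one may exist.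

Next comes the transition state itself, taken proton by proton. What holds H4 there? For this proton the optimised structures have N4-H4 at 1.05 Å at the start of the path and N4-H4 measuring 1.34 Å at the saddle. The other bond to H4 shows an O5-H4 distance of 1.16 Å in the transition structure and O5-H4 measuring 0.99 Å at the path's end.

Lengths leave one question open: how much bond is there at each contact? GFN2-xTB yielded the Wiberg bond orders. For H4 the saddle point shows N4-H4 with a bond order of 0.37 at the saddle point and O5-H4 with a bond order of 0.50. And what of the bonds between heavy atoms? C8 carries C8-O5 with a bond order of 1.12 and N6-C8 with a bond order of 0.82, and the pyridone has O10-C11 with a bond order of 1.36.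

That leaves H6. Its two contacts come to N6-H6 with a bond order of 0.66 and H6-O10 with a bond order of 0.22. How far has N6 let this proton go? The computed structures have an N6-H6 distance of 1.04 Å at the path's reactant end and N6-H6 measuring 1.12 Å at the saddle point. The forecast of 1.17 Å for N6-H6 turned out 0.05 Å too long. Set beside the other breaking bond, N4-H4 at the saddle, 1.34 Å, is longer than N6-H6, 1.12 Å.

And the oxygen that receives H6? The computation gives H6-O10 of length 0.99 Å in the path's last minimum and H6-O10 measuring 1.45 Å at the saddle. The guess of 1.38 Å for H6-O10 ended up 0.07 Å too short. The potential was fitted to ωB97M-V with def2-TZVPD. To agree with DFT on similar steps, the energy of the saddle point was lowered by three tenths of a kcal/mol.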